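The forecaster could see the drawn structures, the list of bonds that change, and the method to be used. It could see no energy, no distance and no bond order from the calculation.

The starting material is `c1cc(/[CH:4]=[CH:5]\[CH2:6][O:8][CH:2]=[CH2:1])ccn1`, an allyl vinyl ether with a pyridyl ring on C4. The product is `c1cc([C@H:4]([CH2:1][CH:2]=[O:8])[CH:5]=[CH2:6])ccn1`, an aldehyde. Reading one drawing against the other, C1-C4 forms and O8-C6 breaks. C2-O8 rises to a double bond, and C6-C5 rises to a double bond too. C1-C2 drops to a single bond, and C5-C4 drops to a single bond. The reacting atoms C1, C2, O8, C6, C5 and C4 make a ring of six at the transition state, in the chair shape. C4 carries the pyridyl ring and ends up as a stereocentre with four single bonds.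

On the barrier, the forecaster reasoned that the pyridyl ring is conjugated with the alkene in the starting material. It reasoned that this conjugation would be lost as C4 becomes tetrahedral, and that the loss should push the barrier above that of the unsubstituted ether. The forecaster argued that the cis alkene would put the ring in a pseudoaxial place in the chair, which it expected to add to the cost. Against this, the forecaster thought that the heteroaromatic ring could steady the positive character that might build up on the allyl part (probably a mistake, as this pyridyl ring is an electron-poor acceptor), and that the aldehyde should be a good sink. Weighing these, it expected the barrier to stand somewhat above the parent case.

On the geometry, the forecaster assumed that bond breaking would run somewhat in front of bond making. It expected a stretched carbon-oxygen distance and a forming carbon-carbon distance longer than that. The forecaster thought that the chair would have to flatten around C4, and that this should keep the new bond on the long side. With both bonds partly changed, the forecaster pictured a central transition state.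

Now to the optimised structures, starting with the bond that has to go. The ether link begins as O8-C6 measuring 1.42 Å at the reactant end of the path, and at the saddle point the calculation finds O8-C6 measuring 1.97 Å at the transition state. For this stretch, the forecast of 1.96 Å for O8-C6 came out 0.01 Å too short, which counts as a hit.

The new carbon-carbon bond is next. The saddle point shows C1-C4 measuring 2.40 Å, and once the bond is made the geometry has C1-C4 measuring 1.55 Å at the product end of the path. The blind forecast of 2.22 Å for C1-C4 at the transition state came out 0.18 Å too short.

How far along are the two bonds when counted by bond order instead of by distance? A word on the bookkeeping: the charges are IAO charges and the bond orders are of Wiberg's kind, in the IAO basis, at B3LYP-D3(BJ)/def2-SVP. The computed structure has O8-C6 with a bond order of 0.40 at the transition state and C1-C4 with a bond order of 0.29. Set against their whole change, O8-C6 stands at 59% of its change in bond order, while C1-C4 stands at 30% of its change in bond order. The four bonds that only shift their order can be read in the same structure: C2-O8 with a bond order of 1.42, C6-C5 with a bond order of 1.42 and C1-C2 with a bond order of 1.50, and with them C5-C4 with a bond order of 1.47. As for the course of the rearrangement, along the path the bonds change in one stage. Averaging the two main bonds, the two forming and breaking bonds have made 44% of their change in bond order on average at the transition state. On where the saddle point lies, the blind forecast that the transition state would be central holds: this is a central transition state.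

What remains is the energy, and the convention comes before any figure: unless something else is named, an energy here is a free energy (low modes after Grimme, 1 M) at ωB97M-V/def2-TZVP on geometries from B3LYP-D3(BJ)/def2-SVP in the gas phase, and a barrier is counted from the minimum at the reactant end of the path. From ether to aldehyde the calculation gives a -15.9 kcal/mol reaction energy in free energy (low modes after Grimme, 1 M) between the minima at the two ends of the path at ωB97M-V/def2-TZVP//B3LYP-D3(BJ)/def2-SVP in the gas phase. The climb to the chair saddle point comes out as a 33.7 kcal/mol barrier in free energy (low modes after Grimme, 1 M) above the minimum at the reactant end of the path at ωB97M-V/def2-TZVP//B3LYP-D3(BJ)/def2-SVP in the gas phase. Here the blind forecast of 30.0 kcal/mol for the barrier in free energy (low modes after Grimme, 1 M) above the minimum at the reactant end of the path at ωB97M-V/def2-TZVP//B3LYP-D3(BJ)/def2-SVP in the gas phase came out 3.7 kcal/mol too low.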